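`COc1cc[c:8]([O:9]/[C:2](C)=[N:1]/C)cc1`

The bonds at stake are C8-N1 and C8-O9, in this reaction: `COc1cc[c:8]([O:9]/[C:2](C)=[N:1]/C)cc1>>COc1cc[c:8]([N:1](C)[C:2](C)=[O:9])cc1`. As drawn, from left to right, this step is a Chapman rearrangement.

C8-N1 forms. C8-O9 breaks.

What is the reactant? It is an aryl imidate, built on a six-membered benzene ring with two oxygen substituents para to each other. One is a methoxy group. The other is O9, which joins the ring at C8 and links it to C2. C2 carries a methyl group, its single bond to O9 and a double bond to N1. N1 carries a methyl group beside that double bond.

What sits at the ring carbon that reacts? C8 is bound to two ring carbons and to O9, and it bears no hydrogen. Each of its two ring neighbours bears one hydrogen. The methoxy group stands on the ring carbon para to C8, and none of its bonds is among those that change.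

Which bonds change order? There are two, both at C2. O9-C2 rises to a double bond, and C2-N1 drops to a single bond. The chain O9, C2, N1 keeps its connections, and C8 passes from one end of that chain to the other.

What is new in the product? It is an amide. N1 now bears three carbons: C8 of the ring, C2 and its methyl carbon. C2 bears a double bond to O9, which has no other partner. Neither structure carries a formal charge, and the atoms are the same on both sides, so one molecule becomes its isomer.

On geometries from B3LYP-D3(BJ)/def2-SVP throughout: electronic energies in the gas phase, with barriers from the reactant at its lowest located minimum. 47.3 kcal/mol at M06-2X/def2-TZVP, 44.2 kcal/mol at ωB97M-V/def2-TZVP: this step's barrier moves by -3.1 kcal/mol between the two. Eight of ten of the 102 steps of its class computed alike show a move between -3.7 kcal/mol and -2.7 kcal/mol, with a median of -3.0 kcal/mol: this step lies inside that span. In eight of ten or more of these steps the class's median, added to the barrier at M06-2X/def2-TZVP, gave the barrier at ωB97M-V/def2-TZVP to within 0.7 kcal/mol: on a next step of the class computed alike allow for that much. This step's own sum, 44.3 kcal/mol, misses its barrier at ωB97M-V/def2-TZVP by 0.1 kcal/mol: within the allowance.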